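How do the bonds change in `FC(F)(F)[C:7]([CH:9]=[C:3]=[O:10])=[O:5].C[C:2](CC(F)(F)F)=[O:4]>>C[C@:2]1(CC(F)(F)F)[O:5][C:7](C(F)(F)F)=[CH:9][C:3](=[O:10])[O:4]1`, and how high is the barrier of this step?

Let us begin with the bonds that have to be made and broken. Two new bonds form, O5-C2 and C3-O4, and each joins one partner to the other. No bond breaks outright as drawn. Instead, three double bonds give up their second bond: O5-C7 drops to a single bond, C9-C3 drops to a single bond, and C2-O4 drops to a single bond. In exchange, C7-C9, drawn single in the ketene partner, rises to a double bond.

Now look at each partner. The ketene partner is a chain of five atoms, O5, C7, C9, C3 and O10, with a trifluoromethyl group on C7 and a hydrogen on C9. Its carbonyl oxygen O5 and its ketene carbon C3 stand at the two ends of the four-atom stretch O5, C7, C9, C3. The ketone partner brings a two-atom unit, C2 and O4, and its carbon C2 carries a methyl group and a methylene that bears a second trifluoromethyl group.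

Match the ends: O5 goes to the carbon C2, and O4 goes to the carbon C3, so each new bond links an oxygen to a carbon. Four atoms and two atoms close a six-membered ring, running C2, O5, C7, C9, C3, O4 and back to C2.

Read the product around that ring. C2 has four single bonds, to O4, O5, the methyl group and the methylene, and it is a stereocentre as drawn. C7 keeps its trifluoromethyl group and carries the ring's one carbon-carbon double bond to C9, which keeps its hydrogen. C3 holds O10 outside the ring, so O4, C3 and O10 form an ester group. No formal charge appears in either partner or in the product, and every atom of both partners ends up in the one product. What remains is the height of the barrier for this step.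

Energies are electronic, at B3LYP-D3(BJ)/def2-SVP; the barrier is counted from the complex of the two partners; each number in a solvent rests on single points at the gas-phase geometries and is set against the gas phase; 0.5 kcal/mol or less counts as about the same. The calculation gives this step a barrier of 4.7 kcal/mol in the gas phase. For acetonitrile, the conductor-like model raises the barrier by 0.5 kcal/mol; SMD lowers it by 0.1 kcal/mol: both count as about the same as in the gas phase. For toluene, the conductor-like model raises the barrier by 0.2 kcal/mol; SMD raises it by 0.1 kcal/mol: both count as about the same as in the gas phase. In the conductor-like model the barrier comes out about the same in acetonitrile and in toluene: 0.3 kcal/mol apart. Charges are IAO charges. The labelled atoms are the ketene carbons C3 and C9 with the oxygen O10, the carbonyl carbon C7 with its oxygen O5, and the ketone carbon C2 with its oxygen O4; O5-C2 and C3-O4 form at them, C7-C9 rises to a double bond, O5-C7, C9-C3 and C2-O4 drop to single bonds, and O10-C3 is drawn double on both sides. Signs aside, the labelled atoms bear about as much charge at the transition state as at the reactant end of the path. Take 100 steps computed alike whose labelled atoms bear about as much charge, signs aside, at the transition state: acetonitrile in the conductor-like model lowers the barrier in 46 of them, leaves it about the same in 36 and raises it in 18; this step is among the 36 with about the same barrier; in SMD acetonitrile leaves this step's barrier about the same.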